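On the drawn alcohol `C1O[C@H]1[C@H:6]([OH:8])[CH3:2]`, the carbon C6 carries four groups: a hydroxyl group made up of O8 and H8, the methyl group C2, one hydrogen, and a carbon of an epoxide. The epoxide is a ring of three atoms, two carbons and one oxygen. One of its carbons is a methylene; the other has one hydrogen and is bonded to C6. The alcohol is secondary, and C6 and the ring carbon next to it are both drawn as stereocentres. The molecule is neutral as drawn and has no formal charges. The whole reaction as drawn is `C1O[C@H]1[C@H:6]([OH:8])[CH3:2]>>[CH4:2].C1O[C@H]1[CH:6]=[O:8]`. Steps of two public data sets, computed anew, with the same pattern of forming, breaking and order-changing bonds between the same elements make up its class. Reading across the arrow, one molecule goes in and two come out, with no second partner on the left. Two bonds break and one forms. The O8-H8 bond breaks, and the C2-C6 bond breaks. The C2-H8 bond forms, so the hydrogen of the hydroxyl group passes to the methyl carbon. The C6-O8 bond rises to a double bond. At the saddle point the reacting atoms form a ring of four atoms: C2, C6, O8 and H8. New on the right are methane `C` and the aldehyde `[O:8]=[CH:6][C@H]1CO1`, in which C6 now bears a carbonyl oxygen, its one hydrogen and the epoxide carbon, and is a stereocentre no longer. The three bonds of the epoxide ring stand drawn on both sides of the arrow, and the ring carbon keeps its drawn stereochemistry. Geometries from B3LYP-D3(BJ)/def2-SVP; on them electronic energies in the gas phase, barriers from the minimum at the reactant end of the path. Between M06-2X/def2-TZVP and ωB97M-V/def2-TZVP this step's barrier moves by -0.3 kcal/mol: from 90.9 kcal/mol to 90.6 kcal/mol. Among the 194 steps of its class computed alike the median move is -0.3 kcal/mol; between -1.2 kcal/mol and 0.0 kcal/mol lie eight of ten: this step lies inside that span. Between M06-2X/def2-TZVP and ωB97M-V/def2-TZVP the class's median move is small, -0.3 kcal/mol: on a next step of this class computed alike it is the allowance that counts: 0.9 kcal/mol around the barrier at M06-2X/def2-TZVP with the median added, as in eight of ten or more of these steps. For this step the sum is 90.6 kcal/mol and the barrier at ωB97M-V/def2-TZVP 90.6 kcal/mol: 0.0 kcal/mol apart, within the allowance; with nothing added the two barriers lie 0.3 kcal/mol apart; this step is one of the 194 steps counted.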